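`Clc1ccc([C:8]#[N+:5][S-:9])cc1.C/[CH:7]=[CH:1]\C=O`

In the nitrile sulfide, the carbon C8 carries a para-chlorophenyl ring and is bound to N5, and N5 is bound to the terminal sulfur S9. The drawing puts a formal positive charge on N5 and a formal negative charge on S9. In the aldehyde partner, the alkene carbon C7 carries a methyl group and the alkene carbon C1 carries the formyl group. The step as drawn is `Clc1ccc([C:8]#[N+:5][S-:9])cc1.C/[CH:7]=[CH:1]\C=O>>C[C@@H:7]1[S:9][N:5]=[C:8](c2ccc(Cl)cc2)[C@@H:1]1C=O`. The product holds a five-membered ring. The new bonds are C8-C1 and S9-C7, C1-C7 drops to a single bond, and C8-N5, triple on the left, stands double on the right.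

The step drawn here, read from left to right, is a 1,3-dipolar cycloaddition of a nitrile sulfide to an alkene.

What should such a step cost? From these structures one would expect the aldehyde to lower the empty orbital of the alkene. The forecaster reasoned that the chloro substituent should slightly enhance the acceptor character of the dipole. The forecaster concluded that these effects should ease the climb for two neutral partners. For the reaction energy, the forecaster reasoned that two pi bonds should be traded for two sigma bonds. It thought the high-energy nitrile sulfide and the new carbon-nitrogen double bond conjugated with the aryl ring should both help. It expected a negative value, tempered by a carbon-sulfur bond weaker than a carbon-oxygen bond would be.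

How high, then, is the saddle point? Unless something else is named, an energy here is an electronic energy at ωB97M-V/def2-TZVP on geometries from B3LYP-D3(BJ)/def2-SVP in the gas phase, and a barrier is counted from the separated molecules. For this step the calculation gives a 5.4 kcal/mol barrier in electronic energy above the separated molecules at ωB97M-V/def2-TZVP//B3LYP-D3(BJ)/def2-SVP in the gas phase. Turning to the height of the climb, the blind forecast of 14.0 kcal/mol for the barrier in electronic energy above the separated molecules at ωB97M-V/def2-TZVP//B3LYP-D3(BJ)/def2-SVP in the gas phase lies 8.6 kcal/mol over the calculated value.

Does the number depend on where the count starts? The reactant end of the path is a minimum of its own, and a count may start there. The climb from that point is a 13.9 kcal/mol barrier in electronic energy above the complex of the two partners at ωB97M-V/def2-TZVP//B3LYP-D3(BJ)/def2-SVP in the gas phase.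

Next comes the method, with the structures left as they are. The barrier in electronic energy above the separated molecules in the gas phase, always with the saddle point and the minima on both sides as optimised at B3LYP-D3(BJ)/def2-SVP, comes to 2.3 kcal/mol at B3LYP-D3(BJ)/def2-SVP, 6.8 kcal/mol at M06-2X/def2-TZVP, 7.1 kcal/mol at ωB97X-D/6-311+G(d,p), 7.9 kcal/mol at ωB97X-D/def2-TZVP and 5.4 kcal/mol at ωB97M-V/def2-TZVP. Set against the level of the geometries, going from B3LYP-D3(BJ)/def2-SVP to M06-2X/def2-TZVP//B3LYP-D3(BJ)/def2-SVP, in electronic energy in the gas phase, raises the barrier, counted from the separated molecules, by 4.5 kcal/mol. The second comparison runs the same way: going from B3LYP-D3(BJ)/def2-SVP to ωB97X-D/6-311+G(d,p)//B3LYP-D3(BJ)/def2-SVP, in electronic energy in the gas phase, raises the barrier, counted from the separated molecules, by 4.8 kcal/mol. The third uses the triple-zeta basis: going from B3LYP-D3(BJ)/def2-SVP to ωB97X-D/def2-TZVP//B3LYP-D3(BJ)/def2-SVP, in electronic energy in the gas phase, raises the barrier, counted from the separated molecules, by 5.6 kcal/mol.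

The surroundings remain as the last variation. Going from the gas phase to a conductor-like polarizable continuum model of toluene at B3LYP-D3(BJ)/def2-SVP, in electronic energy, raises the barrier, counted from the separated molecules, by 1.5 kcal/mol. Going from the gas phase to the SMD (solvation model based on density) continuum model of toluene at B3LYP-D3(BJ)/def2-SVP, in electronic energy, raises the barrier, counted from the separated molecules, by 2.8 kcal/mol. Going from the gas phase to a conductor-like polarizable continuum model of acetonitrile at B3LYP-D3(BJ)/def2-SVP, in electronic energy, raises the barrier, counted from the separated molecules, by 3.1 kcal/mol. Going from the gas phase to the SMD (solvation model based on density) continuum model of acetonitrile at B3LYP-D3(BJ)/def2-SVP, in electronic energy, raises the barrier, counted from the separated molecules, by 3.7 kcal/mol.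

Where does the step lead? The path ends on a -40.7 kcal/mol reaction energy in electronic energy between the minima at the two ends of the path at ωB97M-V/def2-TZVP//B3LYP-D3(BJ)/def2-SVP in the gas phase. The optimised minima give a -29.1 kcal/mol reaction energy in electronic energy between the minima at the two ends of the path at B3LYP-D3(BJ)/def2-SVP in the gas phase. The calculation also finds a -49.2 kcal/mol reaction energy in electronic energy between the separate, relaxed molecules of the two sides at ωB97M-V/def2-TZVP//B3LYP-D3(BJ)/def2-SVP in the gas phase. The blind forecast of -42.0 kcal/mol for the reaction energy in electronic energy between the separate, relaxed molecules of the two sides at ωB97M-V/def2-TZVP//B3LYP-D3(BJ)/def2-SVP in the gas phase lies 7.2 kcal/mol over the calculated value.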